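`Cc1cc(=O)c(C(C)(C)O)cc2c1[C:7](=[O:4])C[C@@H]2C.[FeH2:3]<-1<-2(<-[C-]#[O+])<-[P](C(C)C)(CC[NH:1]2CC[P:5]1(C(C)C)C(C)C)C(C)C`

Much stays put on both sides of the step. H3a stays on Fe3, and the seven-membered ring, with its ketone, its methyl group and its side chain ending in a hydroxyl group, is carried across untouched, fused to a five-membered ring that keeps its own methyl group on a stereocentre. Here is what we have on the board: `Cc1cc(=O)c(C(C)(C)O)cc2c1[C:7](=[O:4])C[C@@H]2C.[FeH2:3]<-1<-2(<-[C-]#[O+])<-[P](C(C)C)(CC[NH:1]2CC[P:5]1(C(C)C)C(C)C)C(C)C>>Cc1cc(=O)c(C(C)(C)O)cc2c1[C@@H:7]([O-:4])C[C@@H]2C.[FeH+:3]<-1<-2(<-[C-]#[O+])<-[P](CC[NH:1]2CC[P:5]1(C(C)C)C(C)C)(C(C)C)C(C)C`

What happens here is the shift of a hydride from a pincer complex of iron to a carbonyl group, as far as the ion pair. Let us read the metal first. At the start Fe3 holds carbon monoxide and an amine pincer with two diisopropylphosphino arms. The pincer binds through N1, which carries H1, and through its phosphorus atoms, among them P5, while the iron also carries the hydrides H3a and H3b. OrbMol v2 (a neural network potential) produced the coordinates and energies. Now we turn to the partner: the ketone C7-O4 sits in the five-membered ring, with C7 bonded to a fusion carbon and to a ring methylene. In the drawing C7-H3b forms while Fe3-H3b breaks. After the step the drawing gives C7 a new stereocentre, with a negative charge on O4 and a positive charge on Fe3.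

The drawing leaves several matters open, and we write them up as questions. What spin state do we take for the iron? How far has H3b travelled between Fe3 and C7 at the saddle? Has H1 begun to leave N1 for O4 there? What becomes of the ions after the step? And what does the whole shift cost us in energy?

All three points were computed with paired spins, as a singlet. We take the points in order, beginning before the step. At the start the two molecules make up one complex. No bond lengths are given for the start and the end, as too few were checked. Now we move on to the saddle point and fill in the board. At the transition state C7-H3b comes to 1.53 Å, and at the transition state Fe3-H3b measures 1.70 Å. O4···H1 comes to 1.77 Å at the saddle point, while N1-H1 is 1.03 Å in the transition state. O4-C7 reads 1.26 Å at the saddle. We jot down the frame around the iron as well. Fe3-H3a comes to 1.52 Å in the transition state, and at the saddle point Fe3-N1 stands at 2.06 Å. Fe3-P5 is 2.25 Å in the transition structure. Then we go on to the far side, after the step. At the end H3b still bridges to Fe3, although the drawing gives no bond. At the end H1 is still on N1 and holds O4, and the two ions lie together as a pair. OrbMol v2 aims to copy ωB97M-V/def2-TZVPD, and a small network taught at this level on like steps corrected its electronic energies. With the shapes on the board, we turn to the energies. Gas-phase electronic energy is meant, counted from the starting minimum. The path passes a saddle point 15.2 kcal/mol above the start. The barrier counts from a single arrangement and conformer of the partners, and a lower one may exist. The end lies 12.3 kcal/mol above the start. One barrier of the step, forward or back, is near the method's error. Electronic energies include no zero-point energy, while a hydrogen moves in this step. We close the board with the limits of the walk. The earlier and later steps of the cycle were left out.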